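`CO[C@H:2]1[C:8](=O)[CH:6]=[C:5]1c1cccc(C#N)c1`

The forecaster thought straight away of the methoxy group on C2. The step as drawn is `CO[C@H:2]1[C:8](=O)[CH:6]=[C:5]1c1cccc(C#N)c1>>CO/[CH:2]=[C:5](/c1cccc(C#N)c1)[CH:6]=[C:8]=O`. The reactant has a four-membered ring. Its members are C2, C8, C6 and C5: C2 carries the methoxy group and a hydrogen, C8 is the carbonyl carbon, C6 carries a hydrogen, and C5 carries the aryl ring with its cyano group. Going from left to right, the C8-C2 bond breaks, C5-C2 rises to a double bond, C8-C6 rises to a double bond, and C6-C5 drops to a single bond. C8 ends up with double bonds to C6 and to its oxygen, while C2 and C5 become the two ends of a new alkene. The step drawn here, read from left to right, is an electrocyclic ring opening of a cyclobutenone to a vinylketene.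

The forecaster reasoned that the oxygen on C2 was a lone-pair donor attached to one end of the breaking bond. It argued that such a donor could ease the opening a good deal if it rotated outward. The forecaster inferred from the drawn product that the methoxy group had to turn inward, toward the ketene arm. That inward turn should press the oxygen lone pair against the developing orbital on C8 in a repulsive contact. The barrier should therefore stand noticeably above that of an outward opening. The forecaster pictured C8-C2 moderately stretched at the transition state, with the ring already twisted. The inward sense should add a little to that stretch. It reasoned that the transition state would be central, with the bond breaking and the shift of the pi bonds about equally far along.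

Now the height of the climb. The level is ωB97M-V/def2-TZVP//B3LYP-D3(BJ)/def2-SVP in the gas phase and the energies are given in electronic energy, unless something else is named; a barrier is counted from the reactant at its lowest located minimum. For this step the calculation gives a 37.0 kcal/mol barrier in electronic energy above the reactant at its lowest located minimum at ωB97M-V/def2-TZVP//B3LYP-D3(BJ)/def2-SVP in the gas phase. The blind forecast of 30.0 kcal/mol for the barrier in electronic energy above the reactant at its lowest located minimum at ωB97M-V/def2-TZVP//B3LYP-D3(BJ)/def2-SVP in the gas phase was 7.0 kcal/mol too low. The overall balance comes out as a reaction energy in electronic energy between the separate, relaxed molecules of the two sides at ωB97M-V/def2-TZVP//B3LYP-D3(BJ)/def2-SVP in the gas phase that comes to -2.7 kcal/mol.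

Next, the path itself. The transition state carries a single imaginary frequency of 633i cm-1, and the path has a single stage. Along the path, the bond that opens the ring starts with C8-C2 at 1.58 Å at the reactant end of the path and arrives at C8-C2 at 2.10 Å at the transition state. The forecast of 2.15 Å for C8-C2 was 0.05 Å too long, which counts as a hit.

Now the electrons. Charges are IAO charges and bond orders are Wiberg bond orders in the IAO basis, at B3LYP-D3(BJ)/def2-SVP. The carbonyl carbon has 0.34 e on C8 at the reactant end of the path and 0.37 e on C8 at the transition state. The other end of the opening bond has 0.03 e on C2 at the reactant end of the path and -0.01 e on C2 at the transition state. The computed structure shows C8-C2 with a bond order of 0.41 and C8-C6 with a bond order of 1.35. Beside them stand C5-C2 with a bond order of 1.22 and C6-C5 with a bond order of 1.34. C8-C2 has covered 56% of the way to its product bond order. The blind forecast that the transition state would be central holds: this is a central transition state.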